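What sits on the reacting atoms as drawn? The whole step is `COC(=O)[N-:8]/[N+:1](C)=[N:4]/C.CCO[C:2]#[CH:5]>>CCO[C:2]1=[CH:5][N:4](C)[N:1](C)[N:8]1C(=O)OC`. In the chain of three nitrogens of `COC(=O)[N-:8]/[N+:1](C)=[N:4]/C`, N8 at one end bears the methoxycarbonyl group and the formal negative charge. N1 in the middle bears a methyl group and the formal positive charge, and N4 at the other end bears a methyl group. The two ends of the chain carry different groups. In `CCO[C:2]#[CH:5]`, C2 bears the ethoxy group through its oxygen, C5 bears a hydrogen, and a triple bond joins the two carbons.

As drawn, from left to right, this step is a 1,3-dipolar cycloaddition of an azimine to an alkyne.

Which new bonds does the drawn product call for? In `CCO[C:2]1=[CH:5][N:4](C)[N:1](C)[N:8]1C(=O)OC`, N4 is bonded to C5 and N8 is bonded to C2, so two bonds form: N4-C5 is one new bond and N8-C2 is the other. No atom is lost, and no bond breaks. Each new bond joins one end of the nitrogen chain to one end of the triple bond. N4 meets the carbon with the hydrogen, and N8 meets the carbon with the ethoxy group.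

What becomes of the bonds already there? N4-N1, drawn double in the reactant, drops to a single bond. C5-C2, drawn triple in the reactant, drops to a double bond. N1-N8 is drawn as a single bond on both sides of the reaction.

Where do the groups end up? The product holds a five-membered ring of three nitrogens and two carbons, in the sequence N8, N1, N4, C5, C2. The ethoxy group stays on C2, which is now bonded to N8, and N8 keeps the methoxycarbonyl group. The hydrogen stays on C5, which is now bonded to N4, and N4 keeps its methyl group. N1 keeps its methyl group too, and the product as drawn carries no formal charges.

Which atoms take part in the ring at the saddle point? There the reacting atoms form a ring of five atoms: N4, N1, N8, C2 and C5.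

Counted from the complex of the two partners, the energies are electronic, at B3LYP-D3(BJ)/def2-SVP in the gas phase; how far a bond has come is measured by the share made of its change in Wiberg bond order from end to end of the path. This step's barrier is 16.8 kcal/mol and its reaction energy -48.1 kcal/mol. At the saddle point N4-C5 measures 2.05 Å (bond order 0.38) and N8-C2 measures 2.32 Å (bond order 0.23).

On the mean the two forming bonds have come 30% of their way at the saddle point; the 158 steps of its class computed alike show a median of 30%, eight of ten between 28% and 32%: this step lies inside that span. Cut in two at their median reaction energy, -51.5 kcal/mol, these steps stand so: the more downhill half has its saddle points at a median of 29%, the other half at 30%: within a point of each other: in this class the two halves do not part; this step is of the less downhill half. Beside two other classes computed alike, from the most downhill on, each with its median reaction energy and the median of how far the bonds have come at its saddle points: this step's class, 158 steps: -51.5 kcal/mol, 30%; a [2+2] cycloaddition of two ketenes to a cyclobutane-1,3-dione, 68 steps: -27.8 kcal/mol, 39%; a loss of dihydrogen from a five-membered ring (a 1,4-elimination across the ring), 128 steps: +10.1 kcal/mol, 47%. Eight of ten or more of the steps of this step's class keep within 2 points of its median; allow for as much on a next step of the class.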